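Start with the bonds, and keep this drawing in front of you: `C[C:3]([CH3:6])=[CH:7][C-:2](C)[N+:1]#[C:4]c1ccncc1>>C[C:3](=[CH2:6])/[CH:7]=[C:2](C)\[N:1]=[CH:4]\c1ccncc1`. H6-C6 breaks and H6-C4 forms. The step drawn here, read from left to right, is a [1,6] shift of hydrogen from a methyl group, cis to the dipole on the far carbon of the vinyl group, to the nitrile carbon of a C-vinyl nitrile ylide, giving a 2-azatriene.

What sits around the reacting atoms? C6 is a methyl carbon on C3, and C3 carries another methyl group and a double bond to C7. C7 is joined to C2, which bears the formal minus charge and a further methyl group. Next comes N1 with the formal plus charge, triply bonded to C4, and C4 carries the pyridine ring and no hydrogen. Now compare the two sides of the drawing. In the product, C6-C3 rises to a double bond, C3-C7 drops to a single bond, C7-C2 rises to a double bond and N1-C4 drops to a double bond.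

That leaves you with some open questions. How far does H6 get from C6 at the saddle point, and how close to C4? Do the other bonds keep pace? How high is the climb, and where does the step end?

A word on terms: by bond order is meant the Wiberg bond order in the IAO basis, by charge the IAO charge. In the reactant you have H6-C6 measuring 1.11 Å at the reactant end of the path. The optimised saddle point, with a single imaginary frequency of 1103i cm-1, has 1.43 Å for H6-C4 and 1.30 Å for H6-C6 at the transition state. The product has H6-C4 measuring 1.10 Å at the product end of the path.

How far has each bond come? H6-C4 has made 42% of its change in bond order at the transition state, and H6-C6 has made 43% of its change in bond order. H6-C6 and H6-C4 are about equally far along at the transition state. And the carbon skeleton? The saddle point carries a bond order of 1.23 for C6-C3 at the transition state and a bond order of 1.25 for C7-C2, beside a bond order of 1.54 for C3-C7.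

What about the charge on the travelling hydrogen? The calculation has a charge of 0.13 e on H6 at the reactant end of the path and a charge of 0.13 e on H6 at the transition state.

Where between reactant and product do you stand? In the calculation, the path has a single stage and the saddle point is central.

Now for the climb. Here the level is B3LYP-D3(BJ)/def2-SVP in the gas phase, energies are told in free energy (low modes after Grimme, 1 M) and a barrier is measured from the minimum at the reactant end of the path, save where something else is named. One set of structures, the saddle point and the minima on both sides as optimised at B3LYP-D3(BJ)/def2-SVP, gives a barrier in free energy (low modes after Grimme, 1 M) above the minimum at the reactant end of the path in the gas phase of 9.0 kcal/mol at B3LYP-D3(BJ)/def2-SVP, 10.5 kcal/mol at B3LYP/6-31G(d), 10.4 kcal/mol at ωB97X-D/def2-SVP and 11.8 kcal/mol at ωB97X-D/def2-TZVP. And where does the step end? It closes with a reaction energy of -17.5 kcal/mol at B3LYP-D3(BJ)/def2-SVP in the gas phase, in free energy (low modes after Grimme, 1 M), between the minima at the two ends of the path.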